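`Clc1ccc(-c2c[c:1]([O:9][CH2:11][CH:5]=[CH2:3])[cH:4][cH:10][cH:2]2)cc1`

C4-C3 has to form and O9-C11 has to break. Those two bonds are the core of `Clc1ccc(-c2c[c:1]([O:9][CH2:11][CH:5]=[CH2:3])[cH:4][cH:10][cH:2]2)cc1>>Clc1ccc(C2=C[C:1](=[O:9])[C@@H:4]([CH2:3][CH:5]=[CH2:11])[CH:10]=[CH:2]2)cc1`. The three-carbon chain gives up its link to O9 at C11 and joins the ring at C4 through its other end, C3. Around those two bonds the rest shifts: C1-O9 rises to a double bond, C11-C5 rises to a double bond, C5-C3 drops to a single bond, and C10-C2 gains double-bond character. The product `[CH2:11]=[CH:5][CH2:3][C@H:4]1[CH:10]=[CH:2]C(c2ccc(Cl)cc2)=C[C:1]1=[O:9]` is a ring ketone, with the chain now on C4. The transition state is a chair, with six of the labelled atoms in its ring and a changing bond outside that ring.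

How high is that saddle point above the starting ether `C=CCOc1cccc(-c2ccc(Cl)cc2)c1`? And when someone quotes "the barrier", which number is meant: which kind of energy, counted from where?

Throughout, the level is ωB97M-V/def2-TZVP//B3LYP-D3(BJ)/def2-SVP in the gas phase and the energies are given in electronic energy, unless something else is named; a barrier is counted from the reactant at its lowest located minimum. The saddle point comes with a barrier of 40.3 kcal/mol in electronic energy above the reactant at its lowest located minimum at ωB97M-V/def2-TZVP//B3LYP-D3(BJ)/def2-SVP in the gas phase. That figure is the opening one of several for one and the same saddle point.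

Zero-point energy is the next stop. On this footing the saddle point carries a barrier of 38.9 kcal/mol in electronic energy with zero-point energy above the reactant at its lowest located minimum at ωB97M-V/def2-TZVP//B3LYP-D3(BJ)/def2-SVP in the gas phase. Going from electronic energy to electronic energy with zero-point energy at B3LYP-D3(BJ)/def2-SVP in the gas phase lowers the barrier, counted from the reactant at its lowest located minimum, by 1.4 kcal/mol.

Next the calculation places the saddle point at a barrier of 38.6 kcal/mol in enthalpy above the reactant at its lowest located minimum at ωB97M-V/def2-TZVP//B3LYP-D3(BJ)/def2-SVP in the gas phase. The enthalpy of activation is the heat content of the saddle point minus that of the reactant. Going from electronic energy to enthalpy at B3LYP-D3(BJ)/def2-SVP in the gas phase lowers the barrier, counted from the reactant at its lowest located minimum, by 1.7 kcal/mol.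

Free energy is next, in its plain form. Here the computed value is a barrier of 39.9 kcal/mol in free energy (harmonic, 1 atm) above the reactant at its lowest located minimum at ωB97M-V/def2-TZVP//B3LYP-D3(BJ)/def2-SVP in the gas phase. Going from electronic energy to free energy (harmonic, 1 atm) at B3LYP-D3(BJ)/def2-SVP in the gas phase moves the barrier, counted from the reactant at its lowest located minimum, by 0.4 kcal/mol, which counts as about the same.

The treatment of the low modes is the next thing to change. With that change the saddle point stands at a barrier of 39.5 kcal/mol in free energy (low modes after Grimme, 1 atm) above the reactant at its lowest located minimum at ωB97M-V/def2-TZVP//B3LYP-D3(BJ)/def2-SVP in the gas phase. Going from electronic energy to free energy (low modes after Grimme, 1 atm) at B3LYP-D3(BJ)/def2-SVP in the gas phase moves the barrier, counted from the reactant at its lowest located minimum, by 0.8 kcal/mol, which counts as about the same.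

For a chemist thinking in concentrations, the standard state is the remaining switch. Back with the harmonic modes, the calculation arrives at a barrier of 39.9 kcal/mol in free energy (harmonic, 1 M) above the reactant at its lowest located minimum at ωB97M-V/def2-TZVP//B3LYP-D3(BJ)/def2-SVP in the gas phase. The counterpart with the other treatment of the modes is a barrier of 39.5 kcal/mol in free energy (low modes after Grimme, 1 M) above the reactant at its lowest located minimum at ωB97M-V/def2-TZVP//B3LYP-D3(BJ)/def2-SVP in the gas phase.

One question is left: from where does the count start? So far the count has used the zero named at the outset. The minimum at the reactant end of the path is a starting point of its own. For that minimum the calculation gives a barrier of 39.9 kcal/mol in electronic energy above the minimum at the reactant end of the path at ωB97M-V/def2-TZVP//B3LYP-D3(BJ)/def2-SVP in the gas phase.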